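In `C=[CH:3]C.[H]/N=[CH:7]/[N:2](C)O>>C=[C:3](C)[N:2](C)O.N=[CH2:7]`, which bonds have to be made and broken, and how high is the barrier?

C7-H3 and N2-C3 form; C3-H3 and N2-C7 break. A carbon-hydrogen bond forms, a carbon-nitrogen bond forms, a carbon-hydrogen bond breaks and a carbon-nitrogen bond breaks: this step and the other members of its class, steps that start from two molecules, taken from a public data set and computed anew, share this pattern of bonds. Of a structure only the changing bonds, and which of them have an atom in common, decide on membership; 9 non-hydrogen atoms is the largest member's size.

Take each molecule in turn. One is propene, `C=[CH:3]C`, a chain of three carbons with no ring and no formal charge. C3 is its middle carbon: it carries H3, the one hydrogen on that atom, a methyl group, and a double bond to the methylene end. The other molecule is `[H]/N=[CH:7]/[N:2](C)O`, a hydroxylamine nitrogen joined to an imine carbon, also with no ring and no formal charge. C7 is that carbon: it carries one hydrogen, a single bond to N2, and a double bond to an unlabelled nitrogen that has a hydrogen of its own. Besides C7, N2 carries a methyl group and a hydroxyl group. In the products, C3 bears N2 in place of H3, which makes `C=[C:3](C)[N:2](C)O`, and C7 bears the former H3 in place of N2, which makes methanimine, `N=[CH2:7]`, with two hydrogens on C7. At the saddle point the reacting atoms C3, H3, C7 and N2 form a ring of four atoms.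

Measured from the separated molecules, the two barriers share one level, B3LYP-D3(BJ)/def2-SVP, which also gave geometries and harmonic frequencies; each gas counts as ideal, 1 atm, 298.15 K; in this class two molecules meet at the saddle point. Zero-point energy, thermal enthalpy and entropy all change on the way up; the first two changes, and minus the temperature times the third, make the electronic barrier a free energy of activation. This step has an electronic barrier of 81.0 kcal/mol; in free energy it stands at 93.1 kcal/mol: a correction of +12.1 kcal/mol. By itself the entropy term is +14.2 kcal/mol: two molecules that moved freely are one unit at the saddle point, and that motion is now vibration. Over 60 counted steps of the class: a median correction of +11.3 kcal/mol, +8.1 kcal/mol to +12.3 kcal/mol for four in five; this step's correction lies inside that range. The rule to carry over: electronic barrier plus 11.3 kcal/mol gives the barrier in free energy, within 3.2 kcal/mol for at least four in five counted steps. The rule's answer for this step is 92.3 kcal/mol, the calculated barrier 93.1 kcal/mol; they part by 0.8 kcal/mol: inside the margin.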